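`CO/[CH:9]=[CH:1]/COC/[CH:8]=[CH:4]/[CH:2]=[CH2:6]`

Notes to self on what "the barrier" means for this ring closure. Bonds to begin with: C6-C9 forms and C8-C1 forms. Alongside, C6-C2 drops to a single bond, C4-C8 drops to a single bond, C9-C1 drops to a single bond, and C2-C4 rises to a double bond. The whole step is `CO/[CH:9]=[CH:1]/COC/[CH:8]=[CH:4]/[CH:2]=[CH2:6]>>CO[C@H:9]1[CH2:6][CH:2]=[CH:4][C@@H:8]2COC[C@@H:1]21`.

Reading the reactant `[CH2:6]=[CH:2]/[CH:4]=[CH:8]/COC/[CH:1]=[CH:9]/OC`: one chain carries both reacting ends. C6, C2, C4 and C8 are the four carbons of the butadiene unit. C9 and C1 are the alkene carbons, and C9 bears the methoxy group. C8 and C1 are joined through a methylene, an oxygen and a second methylene, so closing the two new bonds gives two fused rings in `CO[C@H]1CC=C[C@@H]2COC[C@@H]21`. One ring has six members and contains the remaining double bond. The other has five members and contains the ether oxygen. The shape of the transition state is cis.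

Questions before any number. How high is the saddle point? From where is it counted? What does each level give for the same geometries? Does a continuum medium move it?

Convention, said once: unless something else is named, an energy here is an electronic energy at ωB97M-V/def2-TZVP on geometries from B3LYP-D3(BJ)/def2-SVP in the gas phase, and a barrier is counted from the reactant at its lowest located minimum.

In that convention the calculation finds a 31.9 kcal/mol barrier in electronic energy above the reactant at its lowest located minimum at ωB97M-V/def2-TZVP//B3LYP-D3(BJ)/def2-SVP in the gas phase.

Now the starting point of the count. There is only one molecule here, yet the minimum that the path itself runs back to is a starting point of its own. Counted from there, the climb comes out as a 30.0 kcal/mol barrier in electronic energy above the minimum at the reactant end of the path at ωB97M-V/def2-TZVP//B3LYP-D3(BJ)/def2-SVP in the gas phase.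

Next, the level, with geometries kept fixed. Side by side, the barrier in electronic energy above the reactant at its lowest located minimum in the gas phase, always with the saddle point and the minima on both sides as optimised at B3LYP-D3(BJ)/def2-SVP, comes to 27.7 kcal/mol at B3LYP-D3(BJ)/def2-SVP, 33.3 kcal/mol at B3LYP/6-31G(d), 26.5 kcal/mol at B3LYP-D3(BJ)/6-31G(d), 31.9 kcal/mol at M06-2X/def2-TZVP and 31.9 kcal/mol at ωB97M-V/def2-TZVP.

Now the shifts, one at a time. To begin, in electronic energy in the gas phase, the change from B3LYP-D3(BJ)/def2-SVP to B3LYP/6-31G(d)//B3LYP-D3(BJ)/def2-SVP raises the barrier, counted from the reactant at its lowest located minimum, by 5.5 kcal/mol. Next, in electronic energy in the gas phase, the change from B3LYP-D3(BJ)/def2-SVP to B3LYP-D3(BJ)/6-31G(d)//B3LYP-D3(BJ)/def2-SVP lowers the barrier, counted from the reactant at its lowest located minimum, by 1.2 kcal/mol. For the third comparison, in electronic energy in the gas phase, the change from B3LYP-D3(BJ)/def2-SVP to M06-2X/def2-TZVP//B3LYP-D3(BJ)/def2-SVP raises the barrier, counted from the reactant at its lowest located minimum, by 4.1 kcal/mol.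

Finally the medium, four models in turn. For acetonitrile, going from the gas phase to a conductor-like polarizable continuum model of acetonitrile at B3LYP-D3(BJ)/def2-SVP, in electronic energy, moves the barrier, counted from the reactant at its lowest located minimum, by 0.1 kcal/mol, which counts as about the same. With the other acetonitrile model, going from the gas phase to the SMD (solvation model based on density) continuum model of acetonitrile at B3LYP-D3(BJ)/def2-SVP, in electronic energy, moves the barrier, counted from the reactant at its lowest located minimum, by 0.0 kcal/mol, which counts as about the same. For toluene, going from the gas phase to a conductor-like polarizable continuum model of toluene at B3LYP-D3(BJ)/def2-SVP, in electronic energy, moves the barrier, counted from the reactant at its lowest located minimum, by 0.1 kcal/mol, which counts as about the same. And with the other toluene model, going from the gas phase to the SMD (solvation model based on density) continuum model of toluene at B3LYP-D3(BJ)/def2-SVP, in electronic energy, moves the barrier, counted from the reactant at its lowest located minimum, by 0.1 kcal/mol, which counts as about the same.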